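In `c1ccc([C:8]#[N+:1][CH2-:4])cc1.Brc1ccc([C:9]#[CH:5])cc1>>Brc1ccc([C:9]2=[CH:5][CH2:4][N:1]=[C:8]2c2ccccc2)cc1`, a phenyl group sits on C8 and a para-bromophenyl group on C9, while C4 and C5 bear hydrogen and no other substituent.

The step drawn here, read from left to right, is a 1,3-dipolar cycloaddition of a nitrile ylide to an alkyne.

What is each molecule on the left? One is a linear unit of three heavy atoms, with the phenyl group at its C8 end and a methylene end at C4. N1 stands in the middle, triple-bonded on the phenyl side and single-bonded to C4. N1 carries the positive formal charge and C4 the negative one. The other molecule is a terminal alkyne: C5 bears one hydrogen and is triple-bonded to C9.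

Which bonds are new on the right, and which are gone? Two bonds form, C8-C9 and C4-C5. Each of these joins a carbon of one molecule to a carbon of the other: the phenyl-bearing end of the first meets the aryl-bearing end of the alkyne, and the methylene end meets the hydrogen-bearing end. No pair of atoms bonded on the left comes apart.

What is the molecule on the right? It is a single neutral molecule with a five-membered ring, made of C9, C5, C4, N1 and C8 in that order, with nitrogen as its one heteroatom. The ring has two double bonds. C9-C5 is one of them, drawn triple on the left. The other joins N1 to its phenyl-bearing neighbour. The two aryl groups stand on adjacent ring atoms, and C4 is a methylene group between N1 and C5.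

Electronic energies in the gas phase are used throughout; reaction energies are differences between the separate, relaxed molecules of the two sides; both levels are run on one set of geometries, from B3LYP-D3(BJ)/def2-SVP.

From M06-2X/def2-TZVP to ωB97M-V/def2-TZVP this step's reaction energy goes from -89.9 kcal/mol to -95.3 kcal/mol: a shift of -5.4 kcal/mol.

For this class (296 counted steps), the median shift is -4.8 kcal/mol, with eight of ten between -5.7 kcal/mol and -4.2 kcal/mol; this step, one of those counted, lies inside that span.

For a further step of this class, the class's rule gives that step's reaction energy at ωB97M-V/def2-TZVP as the one at M06-2X/def2-TZVP less 4.8 kcal/mol; 0.9 kcal/mol is the margin, that span's farthest reach from its median; the margin is on the shift between the two levels alone, not on how accurate either level is.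

Worked on this step, -89.9 kcal/mol less 4.8 kcal/mol makes -94.7 kcal/mol, where ωB97M-V/def2-TZVP gives -95.3 kcal/mol, 0.6 kcal/mol away, inside the margin.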